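What is the barrier of the step `COc1ccc([C:3]#[N+:2][CH-:5][C:6](OC)=[O:9])cc1>>COc1ccc(-[c:3]2[o:9][c:6](OC)[cH:5][n:2]2)cc1` in two kinds of calculation, and what is to be allowed for on a next step of its class?

In the reactant `CO[C:6](=[O:9])[CH-:5][N+:2]#[C:3]c1ccc(OC)cc1`, C3 carries a para-methoxyphenyl group, and C6 is the carbonyl carbon of a methyl ester, with O9 as its carbonyl oxygen and a methoxy group as its other substituent on that carbon. The step drawn here, read from left to right, is a ring closure of a C-acyl nitrile ylide to an oxazole.

Between these two carbons runs an open chain: C3 is triple-bonded to N2, and C5 stands between N2 and C6. N2 bears the formal positive charge, and C5 bears the formal negative charge and one hydrogen. O9 and C3 are the two ends of this chain.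

One bond forms in the step: the new bond C3-O9 joins those two ends. In a drawing with localised bonds, C3-N2 is triple in the ylide and double in the product, C6-O9 drops to a single bond, and C5-C6 rises to a double bond. The product `COc1ccc(-[c:3]2[n:2][cH:5][c:6](OC)[o:9]2)cc1` is a neutral oxazole, and its five-membered ring is what is new. In that ring, C3 bears the para-methoxyphenyl group between O9 and N2, C6 bears the methoxy group next to O9, and C5 bears the hydrogen.

Geometries from B3LYP-D3(BJ)/def2-SVP; on them electronic energies in the gas phase, barriers from the reactant at its lowest located minimum. This step's barrier reads 7.9 kcal/mol at B3LYP-D3(BJ)/def2-SVP and 8.6 kcal/mol at B3LYP-D3(BJ)/def2-TZVP, a move by +0.7 kcal/mol. That move has a median of +0.3 kcal/mol in its class (53 steps computed alike) and runs from -0.2 kcal/mol to +0.7 kcal/mol in eight of ten: this step lies at the upper edge of that span. At +0.3 kcal/mol the class's median move adds little, so the allowance matters most; for a next step computed alike, put the B3LYP-D3(BJ)/def2-TZVP barrier at the B3LYP-D3(BJ)/def2-SVP barrier plus the class's median, allowance 0.5 kcal/mol: the sum lay that near in eight of ten or more of the steps counted. With no median added, this step's two barriers, 7.9 kcal/mol and 8.6 kcal/mol, are 0.7 kcal/mol apart; the class's median added gives a sum of 8.2 kcal/mol, 0.4 kcal/mol away: within the allowance. This step belongs to the 53 steps counted.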